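What the forecaster could see in this case was the drawn reaction, `N#C[C:2]1=[CH:5][CH:9]=[CH:7]CC1.N#C[C:4]#[CH:1]>>N#C[C@:2]12CC[C@H:7]([CH:9]=[CH:5]1)[CH:1]=[C:4]2C#N`, along with the bonds that change, the level, the medium and the question put to it; what stayed hidden from it was every number of the calculation.

The step drawn here, read from left to right, is a Diels-Alder reaction with an alkyne as the dienophile.

Partner A is `N#C[C:2]1=[CH:5][CH:9]=[CH:7]CC1`, which bears C2, C5, C7 and C9, and partner B is `[CH:1]#[C:4]C#N`, which bears C1 and C4. Read from the drawing, C2 of partner A carries a cyano group and so does C4 of partner B, while C7 and C1 each carry hydrogen. Two bonds form, C2-C4 and C7-C1, and they close a new six-membered ring through C5 and C9. In the same step each of C2-C5 and C9-C7 drops to a single bond, C4-C1 drops from a triple to a double bond, and C5-C9 rises to a double bond.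

The forecaster reasoned that the two cyano groups would work against each other. It expected the group on C4 to lower the empty orbital of the alkyne. It expected the group on C2 to drain electron density from the diene and to raise the cost of donating into the alkyne. The forecaster argued that two electron-poor partners would face a higher barrier than a plain diene with an activated alkyne. The forecaster inferred a figure for the barrier from these costs. The forecaster reasoned that the two forming bonds should be unequal. It expected C7 and C1 to carry the larger orbital coefficients. C7-C1 should then be the shorter bond at the transition state, and C2-C4 should be the longer one. The forecaster concluded that the transition state would be central.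

For the energies that now enter, unless something else is named, barriers are counted from the separated molecules and given in electronic energy, in the gas phase, at ωB97M-V/def2-TZVP//B3LYP-D3(BJ)/def2-SVP. The discussion can start from the frontier orbitals of the separated molecules, where partner A has the HOMO of partner A at -6.5 eV at B3LYP-D3(BJ)/def2-SVP and the LUMO of partner A at -2.1 eV at B3LYP-D3(BJ)/def2-SVP. Partner B has the HOMO of partner B at -8.6 eV at B3LYP-D3(BJ)/def2-SVP and the LUMO of partner B at -1.7 eV at B3LYP-D3(BJ)/def2-SVP. The gap from the HOMO of partner B to the LUMO of partner A at B3LYP-D3(BJ)/def2-SVP, 6.6 eV, is larger than the gap from the HOMO of partner A to the LUMO of partner B at B3LYP-D3(BJ)/def2-SVP, 4.8 eV.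

Reaching the saddle point costs each partner a distortion and returns an interaction between them: the 16.6 kcal/mol of electronic energy to distort partner A, the 11.5 kcal/mol of electronic energy to distort partner B and the electronic interaction energy of -12.6 kcal/mol between them add up to the barrier of 15.5 kcal/mol in electronic energy above the separated molecules at B3LYP-D3(BJ)/def2-SVP in the gas phase. Set side by side, the electronic distortion energy of partner B at B3LYP-D3(BJ)/def2-SVP in the gas phase, 11.5 kcal/mol, is smaller than that of partner A, 16.6 kcal/mol.

Two continuum treatments of the medium belong here. Going from the gas phase to the SMD (solvation model based on density) continuum model of toluene at B3LYP-D3(BJ)/def2-SVP, in electronic energy, moves the barrier, counted from the separated molecules, by 0.0 kcal/mol: the two values count as about the same. Going from the gas phase to the SMD (solvation model based on density) continuum model of acetonitrile at B3LYP-D3(BJ)/def2-SVP, in electronic energy, lowers the barrier, counted from the separated molecules, by 2.2 kcal/mol.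

The barrier itself comes next. Level after level on the same structures (the saddle point and the minima on both sides, from B3LYP-D3(BJ)/def2-SVP), the barrier in electronic energy above the separated molecules in the gas phase reads 15.5 kcal/mol at B3LYP-D3(BJ)/def2-SVP, 23.4 kcal/mol at B3LYP/6-31G(d), 19.4 kcal/mol at M06-2X/6-31G(d), 20.9 kcal/mol at ωB97X-D/def2-SVP and 23.2 kcal/mol at ωB97M-V/def2-TZVP. The blind forecast of 27.0 kcal/mol for the barrier in electronic energy above the separated molecules at ωB97M-V/def2-TZVP//B3LYP-D3(BJ)/def2-SVP in the gas phase was 3.8 kcal/mol too high.

Over the whole step, the calculation has a -49.4 kcal/mol reaction energy at ωB97M-V/def2-TZVP//B3LYP-D3(BJ)/def2-SVP in the gas phase, in electronic energy, between the separate, relaxed molecules of the two sides.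

The geometry of the saddle point is the next question. Between the two cyano-bearing carbons, the optimised structure has C2-C4 measuring 2.66 Å at the transition state. The forecast of 2.45 Å for C2-C4 was 0.21 Å too short. The other new bond appears with C7-C1 measuring 2.04 Å. The forecast of 2.15 Å for C7-C1 was 0.11 Å too long, which counts as a hit. The path ends with C2-C4 measuring 1.54 Å at the product end of the path and C7-C1 measuring 1.51 Å.

How far the bonds have come needs a measure: bond orders are Wiberg bond orders in the IAO basis and charges are IAO charges, at B3LYP-D3(BJ)/def2-SVP. The two forming bonds stand at a C2-C4 bond order of 0.16 at the transition state and a C7-C1 bond order of 0.42. Within partner A, the transition state shows a C2-C5 bond order of 1.50, a C5-C9 bond order of 1.34 and a C9-C7 bond order of 1.42. The alkyne of partner B shows a C4-C1 bond order of 2.34. Electron density has moved between the molecules as well: partner A has given up 0.13 e of charge at the transition state, and partner B has taken up 0.13 e of charge at the transition state.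

Expressed as progress, C2-C4 stands at 17% of its change in bond order at the transition state, and C7-C1 stands at 41% of its change in bond order. The two forming bonds have made 29% of their change in bond order on average. The blind forecast that the transition state would be central does not hold: the transition state is early.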